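In `CS[C:8](=[S:6])[O:7][CH2:4][CH2:1]OC(C)C>>CS[C:8]([SH:6])=[O:7].CC(C)O[CH:1]=[CH2:4]`, the bond H1-S6 has to be made, and the bonds H1-C1 and C4-O7 have to be broken. The step drawn here, read from left to right, is a Chugaev elimination. The reactant `CS[C:8](=[S:6])[O:7][CH2:4][CH2:1]OC(C)C` is a single open-chain molecule, with no ring and no formal charge. Its central carbon, C8, has three neighbours: the sulfur of a methylsulfanyl group, the thione sulfur S6, joined by a double bond, and the oxygen O7, joined by a single bond. O7 carries a two-carbon chain. C4, the carbon bonded to O7, is a methylene group with a single bond to C1. C1 is also a methylene carbon: one of its two hydrogens is H1, and its remaining substituent is an isopropoxy group, attached through oxygen. In the reactant, S6 and C1 are linked through the chain of C8, O7 and C4. H1 is the hydrogen that passes between the two ends of this chain, from C1 to S6. At the saddle point, the reacting atoms H1, C1, C4, O7, C8 and S6 form a ring of six atoms. Loss of the C4-O7 bond divides the one molecule into two. In `CS[C:8](=[O:7])[SH:6]`, O7-C8 rises to a double bond and C8-S6 drops to a single bond, and C8 now bears a carbonyl oxygen and a thiol group made of S6 and the former H1, beside its methylsulfanyl group. In `[CH2:4]=[CH:1]OC(C)C`, an enol ether, C1-C4 rises to a double bond, with C1 bearing one hydrogen and the isopropoxy group, and C4 forming a terminal methylene group. Geometries from B3LYP-D3(BJ)/def2-SVP; on them electronic energies in the gas phase, barriers from the reactant at its lowest located minimum. From B3LYP-D3(BJ)/def2-SVP to B3LYP-D3(BJ)/def2-TZVP this step's barrier goes from 41.2 kcal/mol to 39.9 kcal/mol: by -1.3 kcal/mol. The class's own record, 94 steps computed alike: a median move of -1.6 kcal/mol, eight of ten from -2.3 kcal/mol to -1.0 kcal/mol: this step lies inside that span. Add the class's median to a barrier at B3LYP-D3(BJ)/def2-SVP: in eight of ten or more of these steps the sum lay within 0.7 kcal/mol of the barrier at B3LYP-D3(BJ)/def2-TZVP; on a next step of the class allow for as much. For this step the sum is 39.6 kcal/mol and the barrier at B3LYP-D3(BJ)/def2-TZVP 39.9 kcal/mol: 0.3 kcal/mol apart, within the allowance; without the median added the miss is 1.3 kcal/mol; this step is one of the 94 steps counted.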